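A: Take this step: `COC(OC)[C:4]1=[CH:9][CH2:8][CH:1]=[CH:11][CH2:10]1>>COC(OC)[c:4]1[cH:9][cH:8][cH:1][cH:11][cH:10]1.[H][H]`. The dimethoxymethyl group sits on C4, a ring carbon doubly bonded to C9 and singly bonded to C10. The two methylene carbons of the ring are C8 and C10.

B: Which of those stands next to the carbon with the group?

A: C10 is bonded directly to C4, so that methylene carbon is the neighbour of the substituted position. C8 is bonded to C9 and C1, and each of those bears one hydrogen and no substituent.

B: And the ring as a whole?

A: It has six carbons, with C4 doubly bonded to C9 and C1 doubly bonded to C11. A methylene carbon separates the two double bonds on each side: C8 stands between C9 and C1, and C10 stands between C4 and C11. C8 and C10 are three bonds apart along either path round the ring.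

B: What has to happen to reach the right-hand side?

A: H8 leaves C8 and H10 leaves C10, and the pair departs as molecular hydrogen. So the H8-C8 and C10-H10 bonds break and the H8-H10 bond forms, all in the same step.

B: What happens to the carbon skeleton?

A: No ring bond breaks, and all six ring carbons are present in the benzene ring of the product. C8-C9, C8-C1, C4-C10 and C10-C11 gain double-bond character. C9-C4 and C11-C1, drawn as double bonds on the left, become bonds of the benzene ring. The dimethoxymethyl group stays on C4, and none of its own bonds changes.

B: How high a barrier does that take?

A: No structure was relaxed in a solvent: each number there rests on single points at the gas-phase geometries and is set against the gas phase; energies are electronic, at B3LYP-D3(BJ)/def2-SVP, the barrier counted from the minimum at the reactant end of the path; 0.5 kcal/mol or less counts as about the same.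

B: The calculation finds a barrier of 46.5 kcal/mol in the gas phase for the removal of H8 and H10 from the ring.

A: The conductor-like model lowers the barrier by 0.2 kcal/mol in acetonitrile and lowers it by 0.1 kcal/mol in toluene: both count as about the same as in the gas phase.

B: SMD raises the barrier by 0.1 kcal/mol in acetonitrile and raises it by 0.3 kcal/mol in toluene: both count as about the same as in the gas phase.

A: The conductor-like model and SMD lie within 0.5 kcal/mol of each other in the barrier, for each solvent.

B: By charge is meant the IAO charge.

A: The named atoms as drawn are the ring carbons C1, C10, C4, C8, C9 and C11 with H8 on C8 and H10 on C10, and at them the H8-C8 and C10-H10 bonds break, the H8-H10 bond forms and the ring bonds between these carbons change their order.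

B: The named atoms bear 0.37 e less charge, whatever its sign, at the transition state than at the reactant end of the path.

A: In every 100 steps computed alike whose named atoms bear over 0.10 e less charge, signs aside, at the transition state, acetonitrile in the conductor-like model lowers the barrier in 31, raises it in 34 and leaves it about the same in 35: this step belongs to the 35 with about the same barrier; in SMD acetonitrile leaves this step's barrier about the same.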